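Notes for later, the step as drawn: `C/[N+:3]([CH2-:9])=[CH:8]/C.C[C:7](C)=[CH:2]C(F)F>>C[N:3]1[CH2:9][C:7](C)(C)[C@H:2](C(F)F)[C@H:8]1C`. The forecaster reasoned that a dipole with an acceptor group at neither end should be high in energy and strongly nucleophilic. As drawn, from left to right, this step is a 1,3-dipolar cycloaddition of an azomethine ylide to an alkene. Partner A is `[CH2-:9]/[N+:3](C)=[CH:8]\C`, which bears N3, C8 and C9, and partner B is `C[C:7](C)=[CH:2]C(F)F`, which bears C2 and C7.

Reading the drawing first: N3 carries a methyl group and bears the formal positive charge. It links C9, a methylene end with the formal negative charge, to C8, which carries a methyl group. In partner B, C7 carries two methyl groups and is double-bonded to C2, which carries the difluoromethyl group and one hydrogen. Two bonds form, C8-C2 and C9-C7, and the product ring has five members: N3, C9, C7, C2 and C8. C8-N3 drops to a single bond, and C2-C7 drops to a single bond.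

The forecaster reasoned that the difluoromethyl group should withdraw only inductively and that the alkene's empty orbital would hardly be lowered. It expected the three substituents on the double bond to add a further cost to the barrier. The forecaster thought the two forming bonds should be unequal. The forecaster argued that the two methyl groups on C7 should hinder the approach of C9 and that C9-C7 should lag. The forecaster reasoned that C2 with its single substituent should pair well with C8, and it expected C8-C2 to be clearly the shorter bond. The forecaster pictured both forming bonds as still stretched yet already advanced, and it concluded that the transition state should be central.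

Now the calculation, starting with the height of the climb. Unless something else is named, barriers are counted from the complex of the two partners and given in free energy (low modes after Grimme, 1 M), in the gas phase, at PBE0-D3(BJ)/def2-TZVP//B3LYP-D3(BJ)/def2-SVP. The calculation arrives at a 9.3 kcal/mol barrier at PBE0-D3(BJ)/def2-TZVP//B3LYP-D3(BJ)/def2-SVP in the gas phase, in free energy (low modes after Grimme, 1 M), above the complex of the two partners. The blind forecast of 19.0 kcal/mol for the barrier in free energy (low modes after Grimme, 1 M) above the complex of the two partners at PBE0-D3(BJ)/def2-TZVP//B3LYP-D3(BJ)/def2-SVP in the gas phase proved 9.7 kcal/mol too high. Across the whole step it reports a -55.6 kcal/mol reaction energy at PBE0-D3(BJ)/def2-TZVP//B3LYP-D3(BJ)/def2-SVP in the gas phase, in free energy (low modes after Grimme, 1 M), between the minima at the two ends of the path.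

What about the partners themselves? Partner A brings the HOMO of partner A at -4.1 eV at B3LYP-D3(BJ)/def2-SVP and the LUMO of partner A at 0.2 eV at B3LYP-D3(BJ)/def2-SVP. Partner B brings the HOMO of partner B at -7.3 eV at B3LYP-D3(BJ)/def2-SVP and the LUMO of partner B at -0.3 eV at B3LYP-D3(BJ)/def2-SVP. The gap from the HOMO of partner A to the LUMO of partner B at B3LYP-D3(BJ)/def2-SVP, 3.8 eV, is smaller than the gap from the HOMO of partner B to the LUMO of partner A at B3LYP-D3(BJ)/def2-SVP, 7.5 eV. On the cost of reshaping them, the electronic distortion energy of partner A at B3LYP-D3(BJ)/def2-SVP in the gas phase, 7.8 kcal/mol, and that of partner B, 7.6 kcal/mol, are about the same. Next comes an electronic interaction energy of -17.5 kcal/mol between the two distorted partners at the transition state at B3LYP-D3(BJ)/def2-SVP in the gas phase.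

Geometry next. The calculated transition state is endo, and its reacting atoms form a ring of five. The path runs in one stage. The optimised structure has C8-C2 measuring 2.49 Å at the transition state. The forecast of 2.20 Å for C8-C2 proved 0.29 Å too short. For the other forming bond it has C9-C7 measuring 2.47 Å. The forecast of 2.50 Å for C9-C7 proved 0.03 Å too long, which counts as a hit. Side by side, C8-C2 at the transition state, 2.49 Å, and C9-C7, 2.47 Å, are about the same. Once the ring has closed, the calculation has C8-C2 measuring 1.55 Å at the product end of the path and C9-C7 measuring 1.54 Å.

Bond orders are Wiberg bond orders in the IAO basis, at B3LYP-D3(BJ)/def2-SVP. How far have the bonds come, then? The saddle point carries a bond order of 0.22 for C8-C2 at the transition state and a bond order of 0.26 for C9-C7. Among the bonds of the partners it carries a bond order of 1.34 for C8-N3, a bond order of 1.58 for C2-C7 and a bond order of 1.30 for C9-N3. C8-C2 has made 22% of its change in bond order, and C9-C7 has made 26% of its change in bond order. On average the two forming bonds stand at 24% of their change in bond order. C9-C7 and C8-C2 are about equally far along at the transition state. The blind forecast that the transition state would be central does not hold: this is an early transition state.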